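`C[C:5](=[O:3])[C:7](c1ccncc1)=[C:2](C)[CH3:9]`

H9-C9 and H9-O3 are the two bonds to look for in the drawing, one to break and one to make: `C[C:5](=[O:3])[C:7](c1ccncc1)=[C:2](C)[CH3:9]>>C/[C:5]([OH:3])=[C:7](\c1ccncc1)[C:2](C)=[CH2:9]`. The step drawn here, read from left to right, is a [1,5] sigmatropic shift of hydrogen from a methyl group, cis to the carbonyl group, to the oxygen of an enone or enal, giving a dienol.

The reactant is a ketone: its carbonyl carbon C5 bears a methyl group and the oxygen O3, and C5 is joined to C7. C7 is an alkene carbon, and it carries a pyridine ring, attached through the ring carbon opposite the nitrogen. Its partner in the carbon-carbon double bond is C2, which bears two methyl groups. One of these methyl carbons is C9, and H9 is one of its three hydrogens. O3 carries no hydrogen in the reactant. The atoms H9, C9, C2, C7, C5 and O3 form an open chain, with H9 at one end and O3 at the other. In the step, H9-C9 breaks and H9-O3 forms. Along the chain, C9-C2 rises to a double bond, C2-C7 drops to a single bond, C7-C5 rises to a double bond, and C5-O3 drops to a single bond. The product has a hydroxyl group at C5, with O3 as its oxygen, and C9 is now a methylene end bearing two hydrogens.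

The two barriers are taken from the reactant at its lowest located minimum; one level serves throughout, B3LYP-D3(BJ)/def2-SVP, for geometries and harmonic frequencies too; free energies are for an ideal gas at 1 atm, 298.15 K; in this class one molecule passes through the saddle point. A Gibbs free energy of activation adds to the electronic barrier the changes in zero-point energy, thermal enthalpy and, times minus the temperature, entropy. The electronic barrier of this step, 26.9 kcal/mol, becomes 25.5 kcal/mol in free energy: the correction amounts to -1.4 kcal/mol. 225 steps counted for the class: a median correction of -1.6 kcal/mol, four in five between -2.0 kcal/mol and -1.2 kcal/mol; this step's correction lies inside that range. To estimate a further step of this class, take 1.6 kcal/mol off its electronic barrier and expect to be within 0.4 kcal/mol, as for at least four in five counted steps. What the median correction gives here, 25.3 kcal/mol, misses the computed 25.5 kcal/mol by 0.2 kcal/mol: inside the margin.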